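`[Pd+:4]<-1<-2([c:6]3c(OCCCCC)c(cc(Cl)c3)/C=C/[C@H]3OC(C[C@@H](C3)O)=O)(<-[CH2:5]=[CH:2]1C#N)<-[P:1](CCC[P:3]2(C)C)(C)C`

Next to Pd4 sit the aryl carbon C6, the alkene carbons C2 and C5 of an acrylonitrile ligand, and the phosphorus atoms P1 and P3. The step reads as follows: `[Pd+:4]<-1<-2([c:6]3c(OCCCCC)c(cc(Cl)c3)/C=C/[C@H]3OC(C[C@@H](C3)O)=O)(<-[CH2:5]=[CH:2]1C#N)<-[P:1](CCC[P:3]2(C)C)(C)C>>[Pd+:4]<-12(<-[P:1](C)(CCC[P:3]1(C)C)C)<-[c:6]1(c(c(cc(Cl)c1)/C=C/[C@@H]1C[C@@H](O)CC(=O)O1)OCCCCC)[CH2:5][C@H:2]2C#N`

What happens here is the shift of an aryl carbon from cationic palladium to a bound alkene. Arrows mark atoms through which ligands lend electrons to the metal, and neighbouring carbons with arrows are held side-on as one unit. A neural network potential named OrbMol v2 produced the structures and energies.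

Now the groups further out. On the aryl ring, the carbon beside C6 bears a pentyloxy group and its neighbour bears an alkenyl chain, while a chlorine stands para to the pentyloxy group. The alkenyl chain ends on a ring carbon of a lactone, and that ring also carries a hydroxy group. In the acrylonitrile ligand, C2 bears the nitrile group and C5 is a terminal methylene. At the start Pd4 carries bis(dimethylphosphino)propane. The complex is a cation with one charge, taken without a counterion.

Which atoms move? As drawn, C6-C5 forms, Pd4-C5 breaks and Pd4-C6 loosens. In the end drawing, C5 is a methylene bonded to C6 and C2, and C2 sits on Pd4 and still bears the nitrile group. The aryl substituents, the lactone and the phosphine chain keep their bonds throughout.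

The drawing leaves some matters open. Which atoms stand opposite each other on the metal? On Pd4, C6 lies opposite P1 at the start and C2 opposite P3 at the end, and no rearranged form was computed. Must the alkene turn before the aryl carbon can reach it? At the start the alkene already lies near the plane of the other ligands, and the cost of turning it from an upright form is not counted. What hold does C6 keep once it has bonded to C5? At the end C6 still fills a site on Pd4, and the drawing gives this looser hold as an arrow.

The geometry comes next, starting with the forming bond. C6-C5 moves from 2.64 Å through 2.05 Å in the transition structure to 1.52 Å. The metal's bonds to the reacting carbons follow. Pd4-C6 is 2.06 Å in the reactant form and 2.14 Å in the transition structure. In the reactant form Pd4-C5 is 2.40 Å, at the saddle point 2.34 Å, in the product form 2.73 Å. Pd4-C2 is 2.14 Å at the saddle and 2.09 Å in the product form. Within the former alkene, the picture is this. In the reactant form C2-C5 is 1.36 Å, at the saddle point 1.42 Å, in the product form 1.53 Å. The phosphorus atoms complete the account. Pd4-P1 goes from 2.38 Å in the reactant form to 2.30 Å at the saddle and to 2.24 Å in the product form. Pd4-P3 is 2.28 Å in the reactant form, 2.31 Å in the transition state and 2.36 Å in the product form.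

The energies remain. OrbMol v2 imitates ωB97M-V/def2-TZVPD, and a small network taught at that level on like steps corrected the electronic energies. How tall is the barrier, and where does the step end? The measure is gas-phase electronic energy, from the starting minimum. The shift has a 5.4 kcal/mol barrier. The barrier belongs to a single initial conformer. Counted from the start, the final form is 22.9 kcal/mol lower. That form faces 28.3 kcal/mol for the reverse step.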